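`C=[C:2](C(C)=O)/[C:5](=[CH:6]\C)[NH2:7]`

A: Two bonds are at stake in the skeleton. C2-C6 forms and C5-C2 breaks. The carbon C2, which carries a methylene end and an acetyl group, leaves C5 and arrives at C6.

B: Show me both ends of the path.

A: The reactant is `C=[C:2](C(C)=O)/[C:5](=[CH:6]\C)[NH2:7]` and the product is `C=[C:2](C(C)=O)[CH:6](C)[C-:5]=[NH2+:7]`. In the reactant, C5 holds the amino nitrogen N7, the substituted carbon C2 and the double bond to C6. In the product, C6 holds its methyl group, its hydrogen, C2 and C5.

B: And what remains on C5?

A: As drawn, C5 keeps two neighbours, C6 and N7, and bears a formal negative charge; N7 bears the positive one. C5-C6 drops to a single bond, and C5-N7 rises to a double bond.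

B: So C2 shifts between neighbouring carbons. What does the saddle point look like?

A: C2, C5 and C6 form a three-membered ring of reacting atoms there, and the changing bond C5-N7 lies outside that ring. The geometries of the saddle point and of the minima on both sides were optimised at B3LYP-D3(BJ)/def2-SVP; every other level is a single point on them.

B: Then my questions. How high is the barrier? What does the dispersion term do to it? What does the change of level do to it?

A: The convention comes before any energy: energies are given in electronic energy at B3LYP-D3(BJ)/def2-SVP in the gas phase, unless something else is named, and a barrier is counted from the minimum at the reactant end of the path.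

B: Begin with the dispersion term.

A: For this saddle point, at B3LYP-D3(BJ)/def2-SVP, in electronic energy, the D3(BJ) dispersion term moves the barrier, counted from the minimum at the reactant end of the path, by 0.0 kcal/mol, which counts as about the same.

B: And the other level?

A: There, in electronic energy in the gas phase, the change from B3LYP-D3(BJ)/def2-SVP to M06-2X/def2-TZVP//B3LYP-D3(BJ)/def2-SVP moves the barrier, counted from the minimum at the reactant end of the path, by 0.6 kcal/mol, which counts as about the same.

B: Now the barriers themselves, in the same order of levels.

A: For the migration of C2, with the saddle point and the minima on both sides kept as optimised at B3LYP-D3(BJ)/def2-SVP, the barrier in electronic energy above the minimum at the reactant end of the path in the gas phase comes to 65.5 kcal/mol at B3LYP-D3(BJ)/def2-SVP, 65.5 kcal/mol at B3LYP/def2-SVP and 64.9 kcal/mol at M06-2X/def2-TZVP.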